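How high is the barrier for this step, and which of its numbers should I quote?

Let us take it slowly and start with the drawing. `O=[C:4]1[CH2:6][CH:3](Br)[CH2:5]1` is a cyclobutanone, a four-membered ring with a ketone group in it. C4 is the carbonyl carbon. Two methylene groups, C5 and C6, are bonded to it. Across the ring stands C3, which carries the bromine and one hydrogen. Comparing the two sides of the reaction, C6-C3 breaks and C5-C4 breaks, while C6-C4 rises to a double bond and C3-C5 rises to a double bond. Out come `C=C=O` and `C=CBr`.

As drawn, from left to right, this step is a [2+2] cycloreversion of a cyclobutanone to a ketene and an alkene.

What would one expect from these structures alone? The forecaster reasoned that two strong single bonds must be replaced by the pi bonds of a ketene and an alkene. It judged ketenes to be less stable than ordinary carbonyl compounds. The forecaster argued that the addition of ketene to a bromoalkene would be strongly exothermic. It concluded that the products should lie above the ring in electronic energy. The forecaster expected the barrier to lie above the products by the barrier of that addition.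

Any height needs a convention, so that comes next. Barriers are counted from the reactant at its lowest located minimum; unless something else is named they are given in electronic energy, in the gas phase, at ωB97M-V/def2-TZVP//B3LYP-D3(BJ)/def2-SVP.

Take the far end of the reaction. For the whole step the calculation arrives at a 27.3 kcal/mol reaction energy in electronic energy between the separate, relaxed molecules of the two sides at ωB97M-V/def2-TZVP//B3LYP-D3(BJ)/def2-SVP in the gas phase. The blind forecast of 23.0 kcal/mol for the reaction energy in electronic energy between the separate, relaxed molecules of the two sides at ωB97M-V/def2-TZVP//B3LYP-D3(BJ)/def2-SVP in the gas phase was 4.3 kcal/mol too low.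

Now the saddle point itself, which has a 60.7 kcal/mol barrier in electronic energy above the reactant at its lowest located minimum at ωB97M-V/def2-TZVP//B3LYP-D3(BJ)/def2-SVP in the gas phase. As for the climb to it, the blind forecast of 46.0 kcal/mol for the barrier in electronic energy above the reactant at its lowest located minimum at ωB97M-V/def2-TZVP//B3LYP-D3(BJ)/def2-SVP in the gas phase was 14.7 kcal/mol too low.

All of this is bare electronic energy. The same saddle point can be quoted in other kinds of energy, and we can walk through them one at a time. With zero-point energy included, the figure is a 58.4 kcal/mol barrier in electronic energy with zero-point energy above the reactant at its lowest located minimum at ωB97M-V/def2-TZVP//B3LYP-D3(BJ)/def2-SVP in the gas phase. Enthalpy comes next, with a 58.6 kcal/mol barrier in enthalpy above the reactant at its lowest located minimum at ωB97M-V/def2-TZVP//B3LYP-D3(BJ)/def2-SVP in the gas phase. The harmonic free energy gives a 58.3 kcal/mol barrier in free energy (harmonic, 1 atm) above the reactant at its lowest located minimum at ωB97M-V/def2-TZVP//B3LYP-D3(BJ)/def2-SVP in the gas phase. Going from electronic energy to free energy (harmonic, 1 atm) at B3LYP-D3(BJ)/def2-SVP in the gas phase lowers the barrier, counted from the reactant at its lowest located minimum, by 2.4 kcal/mol.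

The treatment of low modes after Grimme gives each vibration an entropy between that of a harmonic oscillator and that of a free rotor, the softer the vibration the closer to the rotor, while zero-point energy and enthalpy stay harmonic. Treated this way, the saddle point has a 58.1 kcal/mol barrier in free energy (low modes after Grimme, 1 atm) above the reactant at its lowest located minimum at ωB97M-V/def2-TZVP//B3LYP-D3(BJ)/def2-SVP in the gas phase.

A change of standard state gives a 58.3 kcal/mol barrier in free energy (harmonic, 1 M) above the reactant at its lowest located minimum at ωB97M-V/def2-TZVP//B3LYP-D3(BJ)/def2-SVP in the gas phase. For the low-mode treatment, that change gives a 58.1 kcal/mol barrier in free energy (low modes after Grimme, 1 M) above the reactant at its lowest located minimum at ωB97M-V/def2-TZVP//B3LYP-D3(BJ)/def2-SVP in the gas phase.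

One question remains: from where is the count made? The minimum at the reactant end of the path is a starting point of its own, and counted from it the path has a 60.7 kcal/mol barrier in electronic energy above the minimum at the reactant end of the path at ωB97M-V/def2-TZVP//B3LYP-D3(BJ)/def2-SVP in the gas phase.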